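`C/[N:1]=[CH:9]\C.C[CH2:5][CH3:4]`

Let us start with what the board shows. In the imine, N1 carries a methyl group, and C9 carries a methyl group and one hydrogen. In propane, C5 is the central carbon with a methyl group on it, and C4 is the terminal carbon next to it. H5 sits on C5, and H4 sits on C4. The reaction on the board is `C/[N:1]=[CH:9]\C.C[CH2:5][CH3:4]>>C[CH:5]=[CH2:4].C[NH:1][CH2:9]C`. Two bonds form, H5-C9 and H4-N1, and two break, C5-H5 and C4-H4. C5-C4 rises to a double bond and C9-N1 drops to a single bond. At the transition state, the reacting atoms form a ring of six atoms.

Now to what one would expect from these structures alone. The forecaster judged that the step would cost energy overall. It expected two strong carbon-hydrogen bonds to set the height of the barrier. An alkane would be a poor hydrogen donor, and the imine would be only a moderate acceptor. The forecaster reasoned that the secondary C5-H5 would stretch more cheaply than the primary C4-H4. It expected C5-H5 to change earlier along the path. The forecaster argued that the alkane would have to distort strongly toward propene. It expected a late transition state. The forecaster pictured both hydrogens in flight through a single saddle, and it expected the path to run in one stage.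

We agree on our terms at the board: the level is B3LYP-D3(BJ)/def2-SVP in the gas phase and the energies are given in electronic energy, unless something else is named; a barrier is counted from the complex of the two partners. Also, by bond order is meant the Wiberg bond order in the IAO basis, by charge the IAO charge.

Put the pointer on the two hydrogens, H5 and H4. On the computed path, at 51% of the stretch of the path in which the bonds change the electronic energy at B3LYP-D3(BJ)/def2-SVP in the gas phase is 47.5 kcal/mol above the complex of the two partners, with H5-C9 at 1.45 Å (bond order 0.37), H4-N1 at 1.24 Å (0.51), C5-H5 at 1.29 Å (0.57), C4-H4 at 1.44 Å (0.41).

Where does the transition state lie? The transition state lies at 53% of the stretch of the path in which the bonds change. On that place along the path: the blind forecast that the transition state would be late does not hold: judged by how far the bond changes have come, the transition state is central.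

How high is the saddle? The climb comes out as a 47.8 kcal/mol barrier in electronic energy above the complex of the two partners at B3LYP-D3(BJ)/def2-SVP in the gas phase. Beside it stands a 55.6 kcal/mol barrier in electronic energy above the complex of the two partners at ωB97M-V/def2-TZVP//B3LYP-D3(BJ)/def2-SVP in the gas phase. The blind forecast of 58.0 kcal/mol for the barrier in electronic energy above the complex of the two partners at B3LYP-D3(BJ)/def2-SVP in the gas phase came out 10.2 kcal/mol too high.

Do the bonds change together or one after the other? The blind forecast that the path would run in one stage holds: along the path the bonds change in one stage. For the two bonds that break, C5-H5 reaches half of its change at 54% of the stretch of the path in which the bonds change, and C4-H4 reaches half of its change at 48% of that stretch. As for the sequence of C5-H5 and C4-H4, the blind forecast that C5-H5 would change before C4-H4 along the path has the numbers leaning against it: they put C4-H4 ahead, though not by enough on every measure for a firm call.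

We return to H5 and H4 on the far side of the saddle. Here, at 99% of the stretch of the path in which the bonds change the electronic energy at B3LYP-D3(BJ)/def2-SVP in the gas phase is 24.3 kcal/mol above the complex of the two partners, with H5-C9 at 1.12 Å (bond order 0.87), H4-N1 at 1.03 Å (0.87), C5-H5 at 1.84 Å (0.07), C4-H4 at 1.94 Å (0.05). At 99% of that stretch the path is not yet at its end: the energy there lies 15.9 kcal/mol above the minimum at the product end of the path. The calculation gives an 8.4 kcal/mol reaction energy in electronic energy between the minima at the two ends of the path at B3LYP-D3(BJ)/def2-SVP in the gas phase.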